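On seeing `[O:5]=[CH2:2].C[CH2:8][CH:3](C)[CH3:4]>>C[CH:3]=[CH2:4].C[CH2:8][CH2:2][OH:5]`, the forecaster thought of a thermal group transfer. Partner A is `C[CH2:8][CH:3](C)[CH3:4]`, which bears C3, C4, H4 and C8, and partner B is `[CH2:2]=[O:5]`, which bears C2 and O5. In partner A, C3 bears C8, C4 and a methyl group, C8 is a methylene carbon carrying a further methyl group, and C4 is a methyl carbon that holds H4. Between the two partners, C2-C8 and O5-H4 form, C8-C3 and H4-C4 break, C3-C4 gains double-bond character and C2-O5 drops to a single bond. The atoms O5, C2, C8, C3, C4 and H4 make up a ring of six reacting atoms.

The forecaster pictured electrons flowing around this ring as in an ene reaction, with a carbon-carbon sigma bond as the donor in place of a pi bond. The forecaster reasoned that the alkane offered no pi system, and it reasoned that the sigma bonds would have to stretch far before the carbonyl gave any bonding compensation. The forecaster argued that the two bonds to be broken were strong and poorly polarised, and it concluded that this cost should fix the barrier. The forecaster judged the overall energy change to be roughly balanced, so the transition state should lie near the middle of the path. C2-C8 should still be long at the transition state, while H4 should stand roughly midway in its transfer to O5.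

In the calculation, the path runs in one stage, through a saddle point with a single imaginary frequency of 884i cm-1. Within that motion, O5-H4 makes up 57% of the stretching of the four forming and breaking bonds in the imaginary mode, and H4-C4 makes up 29% of the stretching of the four forming and breaking bonds in the imaginary mode. The two heavier partners in the motion are described next: C2-C8 makes up 9% of the stretching of the four forming and breaking bonds in the imaginary mode, and C8-C3 makes up 5% of the stretching of the four forming and breaking bonds in the imaginary mode.

The geometry starts with the new carbon-carbon contact, where the optimised structures have C2-C8 measuring 1.53 Å at the product end of the path and C2-C8 measuring 2.10 Å at the transition state. The forecast of 2.25 Å for C2-C8 came out 0.15 Å too long, which counts as a hit. The new bond to oxygen is the second question, and here the optimised structures have O5-H4 measuring 0.97 Å at the product end of the path and O5-H4 measuring 1.45 Å at the transition state. The forecast of 1.30 Å for O5-H4 came out 0.15 Å too short. On the breaking side, the carbon-carbon bond shows C8-C3 measuring 1.54 Å at the reactant end of the path and C8-C3 measuring 2.45 Å at the transition state. The bond from C4 to its hydrogen shows H4-C4 measuring 1.10 Å at the reactant end of the path and H4-C4 measuring 1.21 Å at the transition state.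

How far each bond has come needs a definition: by bond order is meant the Wiberg bond order in the IAO basis, by charge the IAO charge, at B3LYP-D3(BJ)/def2-SVP. Among the forming bonds, the bond order of O5-H4 at the transition state, 0.25, is smaller than that of C2-C8, 0.49. Among the breaking bonds, the bond order of H4-C4 at the transition state, 0.63, is larger than that of C8-C3, 0.37. C2-C8 has made 49% of its change in bond order at the transition state, and O5-H4 has made 29% of its change in bond order. On the breaking side, C8-C3 has made 63% of its change in bond order, and H4-C4 has made 35% of its change in bond order. On average the four forming and breaking bonds stand at 44% of their change in bond order. The blind forecast that the transition state would be central holds: the transition state is central.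

The charges can be read beside those of the same atoms in the reactant. O5 carries a charge of -0.34 e on O5 at the reactant end of the path and a charge of -0.47 e on O5 at the transition state. C2 carries a charge of 0.15 e on C2 at the reactant end of the path and a charge of 0.05 e on C2 at the transition state. H4 carries a charge of 0.13 e on H4 at the reactant end of the path and a charge of 0.23 e on H4 at the transition state.

The energies remain, and a convention comes with them: what follows is electronic energy at ωB97M-V/def2-TZVP on geometries from B3LYP-D3(BJ)/def2-SVP in the gas phase wherever nothing else is named, with each barrier counted from the complex of the two partners. On the cost of reshaping the partners, the electronic distortion energy of partner A at B3LYP-D3(BJ)/def2-SVP in the gas phase, 93.6 kcal/mol, is larger than that of partner B, 11.9 kcal/mol. The two distorted partners meet with an electronic interaction energy of -20.3 kcal/mol between the two distorted partners at the transition state at B3LYP-D3(BJ)/def2-SVP in the gas phase. Between the ends of the path, the calculation has a reaction energy of 3.0 kcal/mol in electronic energy between the minima at the two ends of the path at ωB97M-V/def2-TZVP//B3LYP-D3(BJ)/def2-SVP in the gas phase. For the height of the saddle point, the barrier in electronic energy above the complex of the two partners in the gas phase, always with the saddle point and the minima on both sides as optimised at B3LYP-D3(BJ)/def2-SVP, comes to 88.3 kcal/mol at B3LYP-D3(BJ)/def2-SVP, 94.7 kcal/mol at M06-2X/def2-TZVP and 96.6 kcal/mol at ωB97M-V/def2-TZVP. The blind forecast of 66.0 kcal/mol for the barrier in electronic energy above the complex of the two partners at ωB97M-V/def2-TZVP//B3LYP-D3(BJ)/def2-SVP in the gas phase came out 30.6 kcal/mol too low.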